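`C[C:4](C)=[CH:7]N.C[NH:9][CH:1]=O`

A ring of four atoms, C1, C4, C7 and N9, carries the bond changes at the saddle point of `C[C:4](C)=[CH:7]N.C[NH:9][CH:1]=O>>C[C:4](C)([CH:1]=O)[C@@H:7](N)[NH:9]C`. The steps classed with this one are steps that start from two molecules, taken from a public data set and computed anew; they share one pattern of bonds with it: a carbon-carbon bond forms, a carbon-nitrogen bond forms, a carbon-nitrogen bond breaks and a carbon-carbon double bond becomes a single bond. Of a structure only the changing bonds, and which of them have an atom in common, decide on membership; 10 non-hydrogen atoms is the largest member's size. The enamine `C[C:4](C)=[CH:7]N` has a double bond between C4 and C7, with two methyl groups on C4 and a hydrogen and an amino group on C7. The formamide `C[NH:9][CH:1]=O` has a methyl group and a hydrogen on N9, and N9 is bonded to the formyl carbon C1, which bears a hydrogen and a doubly bonded oxygen. In the same step, C1-C4 forms between the formyl carbon and the carbon with the two methyl groups, N9-C7 forms between the amide nitrogen and the carbon with the amino group, N9-C1 breaks, and C4-C7 drops to a single bond. In the product `C[C:4](C)([CH:1]=O)[C@@H:7](N)[NH:9]C`, C4 bears the two methyl groups, C1 and C7. C1 is now an aldehyde carbon attached to C4. C7 bears a hydrogen, the amino group and N9, which is now a methylamino nitrogen. C7 is a stereocentre, drawn with one configuration. Measured from the separated molecules, the two barriers share one level, B3LYP-D3(BJ)/def2-SVP in the gas phase, which also gave geometries and harmonic frequencies; in this class two molecules meet at the saddle point. At absolute zero the vibrations still hold energy, the zero-point energy; its change up to the saddle point corrects the electronic barrier. This step has an electronic barrier of 39.4 kcal/mol; with zero-point energy it stands at 41.2 kcal/mol: a correction of +1.8 kcal/mol. Counted over 210 of the class's steps, the correction has a median of +1.1 kcal/mol; the middle four fifths reach from +0.3 kcal/mol to +1.9 kcal/mol; the step told here lies inside that range. To estimate a further step of this class, add 1.1 kcal/mol to its electronic barrier and expect to be within 0.8 kcal/mol, as for at least four in five counted steps. Here: 40.5 kcal/mol by the sum, 41.2 kcal/mol by the calculation: 0.7 kcal/mol apart, inside the margin.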